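What bonds change in the reaction `CC[CH:7]=[C:4]=O.CC(C)C=[C:9]=[O:2]>>CC[C@H:7]1[C:4](=O)[O:2]/[C:9]1=C\C(C)C`, and how high is its barrier?

The bonds to be made are C7-C9 and C4-O2; C7-C4 drops to a single bond, C9-O2 drops to a single bond, and no atom leaves either partner. Both partners are ketenes. The ethylketene `CC[CH:7]=[C:4]=O` has the ethyl group on C7, which also carries one hydrogen and is doubly bonded to C4; C4 in turn is doubly bonded to an unlabelled oxygen. The isopropylketene `CC(C)C=[C:9]=[O:2]` has the isopropyl group on an unlabelled carbon, which is doubly bonded to C9; C9 in turn is doubly bonded to O2. Each partner thus brings two adjacent double bonds, and the reaction uses one of them from each.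

Joining C7 to C9 and C4 to O2 links the partners at both ends, so a ring closes in the product `CC[C@H:7]1[C:4](=O)[O:2]/[C:9]1=C\C(C)C`. That ring has four atoms and runs C7, C4, O2, C9 and back to C7. The two partners spend different double bonds. In the ethylketene the carbon-carbon double bond is the one spent: C7-C4 drops to a single bond, the carbon-oxygen double bond at C4 stays, and C4 ends as the carbonyl carbon of a lactone. In the isopropylketene the carbon-oxygen double bond is the one spent: C9-O2 drops to a single bond, O2 becomes the ring oxygen, and the carbon-carbon double bond at C9 stays, now outside the ring, with the isopropyl group on its other carbon. C7 ends with four different substituents, namely hydrogen, the ethyl group, C4 and C9, and the product is drawn with one configuration at C7. What remains is the height of the barrier for this one step.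

No structure was relaxed in a solvent: each number there rests on single points at the gas-phase geometries and is set against the gas phase; energies are electronic, at B3LYP-D3(BJ)/def2-SVP, the barrier counted from the complex of the two partners; 0.5 kcal/mol or less counts as about the same. For this step the calculation gives a barrier of 20.5 kcal/mol in the gas phase. In the conductor-like model acetonitrile lowers the barrier by 6.3 kcal/mol and toluene lowers it by 3.3 kcal/mol. In SMD acetonitrile lowers the barrier by 6.2 kcal/mol and toluene lowers it by 2.8 kcal/mol. For each solvent the two continuum models, the conductor-like one and SMD, give barriers within 0.5 kcal/mol of each other. Charges are IAO charges. C7 and C4 are the two adjacent carbons of the ethylketene, C9 and O2 are the carbonyl carbon and the oxygen of the isopropylketene, C7-C9 and C4-O2 form, and C7-C4 and C9-O2 each drop to a single bond. Signs aside, the labelled atoms bear about as much charge at the transition state as at the reactant end of the path. Take 100 steps computed alike whose labelled atoms bear about as much charge, signs aside, at the transition state: acetonitrile in the conductor-like model lowers the barrier in 51 of them, leaves it about the same in 33 and raises it in 16; this step is among the 51 with the lower barrier; in SMD acetonitrile lowers this step's barrier.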